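`C1CC1[NH2+:7][BH3-:4].C[CH:2]=[O:8]>>C1CC1[NH:7][BH2:4].C[CH2:2][OH:8]`

`C1CC1[NH2+:7][BH3-:4].[CH2:2]=[O:8]>>C1CC1[NH:7][BH2:4].[CH3:2][OH:8]`

The pair shown is made of two reactions of a single class: from left to right as drawn, a transfer of two hydrogens from an amine borane to a carbonyl group each time.

Both reactions have the same amine borane on the left-hand side, `[BH3-:4][NH2+:7]C1CC1`, whose nitrogen N7 carries a cyclopropyl ring and the hydrogen H7 and whose boron B4 carries the hydrogen H4. Its partner there is a carbonyl compound with the double bond C2-O8: `C[CH:2]=[O:8]` in the methyl member, `[CH2:2]=[O:8]` in the hydrogen member. On the right-hand side stand the boron-nitrogen compound `[BH2:4][NH:7]C1CC1`, common to both reactions, and an alcohol: `C[CH2:2][OH:8]` in the methyl member, `[CH3:2][OH:8]` in the hydrogen member. The right-hand side has two bonds that the left-hand side lacks, H4-C2 and H7-O8; B4-H4 and H7-N7 are gone, and C2-O8 drops to a single bond. The one group changed stands on C2: a methyl group in the methyl member, a hydrogen in the hydrogen member. On both sides of each reaction it sits directly on C2, an atom whose bonds change.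

The four numbers rest on the structures optimised in the gas phase; what is compared throughout is the electronic reaction energy at B3LYP-D3(BJ)/def2-SVP; a difference of 1.0 kcal/mol or less is too close to call; above that, the lower reaction energy is the more negative or less positive one; for both members the reaction energy is taken between the separate, relaxed molecules of the two sides, right-hand side less left-hand side.

The reaction energies in the gas phase are -20.5 kcal/mol (the methyl member) and -26.0 kcal/mol (the hydrogen member); the hydrogen member's reaction energy is the lower of the two, by 5.5 kcal/mol.

In a conductor-like polarizable continuum model of toluene, -16.2 kcal/mol is computed as the reaction energy of the methyl member, -22.1 kcal/mol as that of the hydrogen member, so that the hydrogen member lies 5.9 kcal/mol lower.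

The difference, the hydrogen member's reaction energy less the methyl member's, is itself a reaction energy: that of a formal exchange, the hydrogen member's reaction run forwards and the methyl member's run backwards.

The methyl member's reaction energy shifts by +4.3 kcal/mol between the gas phase and the conductor-like model of toluene; the hydrogen member's shifts by +3.9 kcal/mol; the difference between the two changes by 0.4 kcal/mol, from -5.5 kcal/mol to -5.9 kcal/mol.

For 271 pairs from 249 reactions of the class, a pair's difference changes by a median of 0.4 kcal/mol, against 5.8 kcal/mol for a reaction energy alone, both as sizes; in eight pairs out of ten the change is 0.7 kcal/mol or less; ranking is possible in the gas phase for 198 pairs: in the conductor-like model of toluene the ranking comes out the same in 190, opposite in none, too close to call in 8; that count includes this pair.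

On a further pair from this class, take the difference in the conductor-like model of toluene to be its value in the gas phase: within 0.7 kcal/mol of that value eight times out of ten; of the 198 ranked pairs the ranking survives in 190; one reaction energy alone shifts by 5.8 kcal/mol in the median, at least double the 0.4 kcal/mol of a difference; the 0.7 kcal/mol reflects how the differences scatter, not how accurate the continuum model is.

Carried over unchanged, this pair's difference would be off by 0.4 kcal/mol, within the 0.7 kcal/mol allowed; in the gas phase as in the conductor-like model of toluene, the lower reaction energy belongs to the hydrogen member.

How often such an estimate holds was counted on some computed cases of the class; for further cases it may hold less often.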